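Step to keep in mind: `CC/[CH:3]=[N+:8](\C)[CH2-:9].C/[CH:4]=[CH:7]\OC(F)(F)F>>CC[C@@H:3]1[N:8](C)[CH2:9][C@H:7](OC(F)(F)F)[C@@H:4]1C`.

First look at these structures: the forecaster reasoned that the ylide was unstabilized, with no electron-withdrawing group on either terminus, and it judged the ylide a strong nucleophilic partner.

As drawn, from left to right, this step is a 1,3-dipolar cycloaddition of an azomethine ylide to an alkene. Partner A is `[CH2-:9]/[N+:8](C)=[CH:3]/CC`, which bears C3, N8 and C9, and partner B is `C/[CH:4]=[CH:7]\OC(F)(F)F`, which bears C4 and C7.

Reading the drawing: C3 carries the ethyl group, C9 is a methylene end, and N8 between them carries a methyl group. C4 carries a methyl group, and C7 carries the oxygen of the trifluoromethyl ether. C3-C4 and C9-C7 form, C3-N8 drops to a single bond, C4-C7 drops to a single bond, and a five-membered ring closes.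

The forecaster judged the alkene mildly electron-rich, since it thought the trifluoromethyl group on the oxygen pulled much of the donor character away. The orbital match should then be only moderate, and the barrier should be low but not trivial. C9 should be the more nucleophilic end of the ylide, since it bears no substituent. C7 should be the more electrophilic alkene carbon, and that pairing should lead with a shorter C9-C7 distance. With an ethyl group on C3 and a methyl group on C4, C3-C4 should lag noticeably. The forecaster expected an early transition state because the ylide seemed so reactive and the step so strongly exothermic. Both forming bonds should still be long there, with the ring far from closed.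

How far apart are the reacting ends at the saddle point? The calculation has C3-C4 measuring 2.57 Å at the transition state. The forecast of 2.40 Å for C3-C4 turned out 0.17 Å too short. The second new bond comes out with C9-C7 measuring 2.48 Å. The forecast of 2.18 Å for C9-C7 turned out 0.30 Å too short. In the finished ring the optimised structure has C3-C4 measuring 1.58 Å at the product end of the path and C9-C7 measuring 1.54 Å.

How far have the bonds come? Charges are IAO charges and bond orders are Wiberg bond orders in the IAO basis, at B3LYP-D3(BJ)/def2-SVP. The two new links stand at a C3-C4 bond order of 0.21 at the transition state and a C9-C7 bond order of 0.23. Inside the partners the saddle point has a C3-N8 bond order of 1.34, a C9-N8 bond order of 1.33 and a C4-C7 bond order of 1.66. C3-C4 has covered 20% of the way to its product bond order, and C9-C7 has covered 21% of the way to its product bond order. The two forming bonds have made 21% of their change in bond order on average. At the transition state, C9-C7 and C3-C4 are about equally far along. The blind forecast that the transition state would be early holds: this is an early transition state.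

Between the two molecules, partner A has given up 0.17 e of charge at the transition state, and partner B has taken up 0.17 e of charge at the transition state.

Now the energies. Energies are given in electronic energy at ωB97M-V/def2-TZVP//B3LYP-D3(BJ)/def2-SVP in the gas phase and a barrier is counted from the separated molecules, unless something else is named. What does bending the partners cost? The electronic distortion energy of partner A at B3LYP-D3(BJ)/def2-SVP in the gas phase, 4.2 kcal/mol, is smaller than that of partner B, 6.0 kcal/mol. Against that stands an electronic interaction energy of -15.2 kcal/mol between the two distorted partners at the transition state at B3LYP-D3(BJ)/def2-SVP in the gas phase. The overall step has a -77.7 kcal/mol reaction energy in electronic energy between the separate, relaxed molecules of the two sides at ωB97M-V/def2-TZVP//B3LYP-D3(BJ)/def2-SVP in the gas phase.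

And how high is the saddle point? The path has a barrier that comes to 4.3 kcal/mol in electronic energy above the complex of the two partners at ωB97M-V/def2-TZVP//B3LYP-D3(BJ)/def2-SVP in the gas phase. From the other reference point, the path has a barrier that comes to -2.2 kcal/mol in electronic energy above the separated molecules at ωB97M-V/def2-TZVP//B3LYP-D3(BJ)/def2-SVP in the gas phase. The blind forecast of 9.5 kcal/mol for the barrier in electronic energy above the separated molecules at ωB97M-V/def2-TZVP//B3LYP-D3(BJ)/def2-SVP in the gas phase turned out 11.7 kcal/mol too high. Counted from the separated molecules this barrier is negative: the two first bind to a complex 6.5 kcal/mol below them, and the saddle point still lies below where they started.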